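Look at this step as the forecaster did, from the structures alone: `C(CC(NC1=CC(=O)c2ccc(nc2C1=O)[CH:7]=[O:8])=O)C.[C:10]1([N:11]2[C@H]([C:3](=O)[OH:9])CCC2)CCCC[CH:2]=1>>C1C[C@@H]([C:3]([O-:9])=O)/[N+:11](C1)=[C:10]1/CCCC[C@@H:2]1[C@@H:7](c1ccc2C(=O)C=C(C(=O)c2n1)NC(=O)CCC)[OH:8]`.

As drawn, the step is an addition of a proline enamine to an aldehyde.

The forecaster's first thought was that C2 should add to C7 while the acid would pass its proton H9 to O8. What did it make of that? The forecaster pictured one compact cyclic arrangement, with the acid activating the carbonyl and the alkoxide neutralised as it forms. The forecaster argued that a bare alkoxide would be very costly in the gas phase.

How high should the barrier be? The forecaster reasoned that the ring nitrogen and the two ring carbonyl groups should make C7 strongly electrophilic, and that this should bring the barrier down. The forecaster judged that charge separation at the transition state would be only partly repaid, and that ordering the reactants into the cyclic arrangement would cost something too. The forecaster weighed the two and guessed a figure for the barrier.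

And the proton? The forecaster reasoned that O8 would become far more basic as the carbon-carbon bond developed, so the proton should move substantially. The forecaster expected H9 near the middle of the span between the two oxygens, and it thought H9 would stay slightly closer to O9, since the acid should be only partly deprotonated there. The forecaster then guessed a length for each of the two bonds to H9.

Now leave the forecast and read the drawing for yourself. In the reactant, C10-C2 is a double bond, N11 sits on C10, and O9 carries H9 in the carboxylic acid. In the product, O8 carries the former H9, N11 bears a positive charge and O9 a negative one. Between the two drawings C7-C2 forms, O8-H9 forms and H9-O9 breaks; C10-C2 turns into a single bond, N11-C10 turns into a double bond and C7-O8 drops to a single bond.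

Now for the numbers.

Both energies and geometries were produced by the neural network potential OrbMol v2.

The measure is gas-phase electronic energy, from the two partners' complex.

What is the barrier? The computation finds a 10.1 kcal/mol barrier. The blind guess of 8.0 kcal/mol for the barrier ended up 2.1 kcal/mol too low. For the step as a whole, the computed figure is a reaction energy of -9.7 kcal/mol from one end of the path to the other. The barrier starts from a single arrangement and conformer of the partners, and a lower one is not ruled out.

Next, you want the geometry of the saddle point. GFN2-xTB gave the bond orders, of Wiberg's kind.

What about the carbon-carbon bond? You find C7-C2 measuring 1.58 Å at the product end, and next to it stands C7-C2 at 2.07 Å in the transition structure. That bond shows a bond order of 0.38 for C7-C2. Around C10 you read a bond order of 1.33 for C10-C2 and a bond order of 1.36 for N11-C10. At C7 and C3 the optimised structure shows a bond order of 1.48 for C7-O8 and a bond order of 1.24 for O9-C3.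

Now turn to the proton and its bond to O9. The reactant has H9-O9 measuring 0.98 Å in the path's first minimum, and the saddle point has an H9-O9 length of 1.03 Å at the transition state. The guess of 1.15 Å for H9-O9 lay 0.12 Å too long. The computed structure there carries a bond order of 0.69 for H9-O9.

And on the side of O8? Here you read a bond order of 0.15 for O8-H9. The product shows O8-H9 measuring 0.99 Å at the path's end. Set the two bonds to H9 side by side: O8-H9 at the saddle, 1.49 Å, is longer than H9-O9, 1.03 Å. The blind guess of 1.28 Å for O8-H9 in the transition state lay 0.21 Å too short. The potential approximates ωB97M-V/def2-TZVPD. To agree with DFT on similar steps, the energy of the saddle point was lowered by three tenths of a kcal/mol. Zero-point energy is not part of the electronic energies, while a hydrogen moves in this step.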